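`C[C:9](=[O:1])[CH:7]=[C:2]=[O:5].Clc1ccc([C:4]#[CH:10])cc1>>C[c:9]1[o:1][c:4](-c2ccc(Cl)cc2)[cH:10][c:2](=[O:5])[cH:7]1`

`C[C:9](=[O:1])[CH:7]=[C:2]=[O:5].FC(F)(F)[C:4]#[CH:10]>>C[c:9]1[o:1][c:4](C(F)(F)F)[cH:10][c:2](=[O:5])[cH:7]1`

As drawn, from left to right, either reaction is a [4+2] cycloaddition of an alpha-oxoketene with an alkyne to a 4H-pyran-4-one.

Same in the 4-chlorophenyl member and the trifluoromethyl member: the alpha-oxoketene `C[C:9](=[O:1])[CH:7]=[C:2]=[O:5]`. Its chain runs from a methyl group to C9, which carries the ketone oxygen O1, then to C7, which bears one hydrogen, and on to the ketene carbon C2, which carries O5. The partner in each member is a terminal alkyne, with C4 triple-bonded to C10 and a hydrogen on C10.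

Two bonds form, the same pair in both members: O1-C4 and C2-C10. No bond is drawn as breaking outright. Inside the chain, C9-C7 rises to a double bond, while O1-C9 and C7-C2 each drop to a single bond. C4-C10, triple in the alkyne, is a double bond in the product.

The one thing changed is the group on C4: a 4-chlorophenyl ring in the 4-chlorophenyl member, a trifluoromethyl group in the trifluoromethyl member. It sits directly on an atom of a new bond, O1-C4, and next to C10, the alkyne end of the new C2-C10 bond.

Each product is a six-membered ring with one ring oxygen, a ring carbonyl and a methyl group. Going round the ring: O1, C9 with the methyl group, C7, C2 with O5, C10, and C4 with the varied group. The 4-chlorophenyl member gives `Cc1cc(=O)cc(-c2ccc(Cl)cc2)o1`, the trifluoromethyl member `Cc1cc(=O)cc(C(F)(F)F)o1`.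

All barriers here are electronic energies from one level, B3LYP-D3(BJ)/def2-SVP; either member's barrier starts from the separated molecules; which barrier is the lower is said only for gaps over 1.0 kcal/mol; one set of geometries, from the gas phase, serves both media. In the gas phase, the 4-chlorophenyl member has a barrier of 10.5 kcal/mol and the trifluoromethyl member one of 14.7 kcal/mol, a gap of 4.2 kcal/mol with the 4-chlorophenyl member as the lower. In a conductor-like polarizable continuum model of acetonitrile the calculation gives 11.3 kcal/mol for the 4-chlorophenyl member and 17.4 kcal/mol for the trifluoromethyl member; the gap is 6.1 kcal/mol, and the lower barrier is the 4-chlorophenyl member's. The 4-chlorophenyl member's barrier moves by +0.8 kcal/mol from the gas phase to the conductor-like model of acetonitrile, the trifluoromethyl member's by +2.7 kcal/mol; the gap, the trifluoromethyl member's barrier less the 4-chlorophenyl member's, goes from +4.2 kcal/mol to +6.1 kcal/mol: a move of 1.9 kcal/mol. Across 299 counted pairs of 216 reactions in this class, a gap moves by 0.4 kcal/mol in the median where a barrier moves by 2.6 kcal/mol (sizes alone), and by 0.7 kcal/mol or less in eight pairs of ten; counted over the 196 pairs whose gap is called in the gas phase: the same order in the conductor-like model of acetonitrile in 170, the other order in 2, too close to call in 24; the count holds this pair too. When a further pair of the class is taken up, take the gap in the gas phase as the estimate of the gap in the conductor-like model of acetonitrile, usually to within 0.7 kcal/mol; the barriers themselves move at least twice as far: 2.6 kcal/mol in the median against 0.4 kcal/mol; the 0.7 kcal/mol comes from the spread of the gaps' moves and holds nothing of the error of the continuum model. With 1.9 kcal/mol, the move of this pair's gap lies beyond the 0.7 kcal/mol that eight of ten keep; and the order stands: the lower barrier is the 4-chlorophenyl member's in the gas phase and in the conductor-like model of acetonitrile.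

How often such an estimate holds was counted on some computed cases of the class; for further cases it may hold less often.

With the geometries unchanged, a better level, ωB97M-V/def2-TZVP, gives gas-phase barriers of 19.7 kcal/mol for the 4-chlorophenyl member and 22.7 kcal/mol for the trifluoromethyl member.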